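I start with what is drawn. The reaction is `COC(OC)[C:8](=[C:10]=[O:6])[C:1](C)=[O:2].C[C:9]#[CH:5]>>COC(OC)[c:8]1[c:10](=[O:6])[c:9](C)[cH:5][o:2][c:1]1C`. That is the dimethoxymethyl member. Its counterpart in the pair is `C[C:1](=[O:2])[C:8](C(F)(F)F)=[C:10]=[O:6]`, which meets the same alkyne. I read the labels. C8 is joined to C10 and to C1. C10 is the ketene carbon and carries O6. C1 is the ketone carbon and carries O2. C5 is the terminal alkyne carbon, and C9 carries the methyl group of the alkyne. Two bonds must form: O2-C5 and C10-C9. The drawn product holds a six-membered ring with one oxygen in it. The one change sits on C8: a dimethoxymethyl group in one member, a trifluoromethyl group in the other. Neither new bond ends on C8. That atom stands next to C10, where a new bond forms.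

What should such a change do? The forecaster reasoned that the trifluoromethyl group would pull electron density through the bonds. The forecaster reasoned that C10 would then be a better acceptor for the alkyne carbon. The forecaster judged that the dimethoxymethyl group would be only mildly withdrawing. The forecaster thought the two oxygens of that group would give the free ketene a small comfort that the transition state would partly forfeit. The forecaster expected the trifluoromethyl member to have the lower barrier and put a figure on the gap.

The level is ωB97M-V/def2-TZVP//B3LYP-D3(BJ)/def2-SVP in the gas phase and the energies are given in electronic energy, unless something else is named; a barrier is counted from the separated molecules. On the direction of the effect, the blind forecast that the trifluoromethyl member would have the lower barrier holds: the barrier in electronic energy above the separated molecules at ωB97M-V/def2-TZVP//B3LYP-D3(BJ)/def2-SVP in the gas phase for the trifluoromethyl member, 23.8 kcal/mol, is lower than that for the dimethoxymethyl member, 25.5 kcal/mol. The blind forecast of 2.5 kcal/mol for the gap by which the trifluoromethyl member would lie below the other, both barriers taken in electronic energy above the separated molecules at ωB97M-V/def2-TZVP//B3LYP-D3(BJ)/def2-SVP in the gas phase, came out 0.8 kcal/mol too large, which counts as a hit.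

Now the pair itself. In the calculation, the barrier in electronic energy above the separated molecules at ωB97M-V/def2-TZVP//B3LYP-D3(BJ)/def2-SVP in the gas phase of the trifluoromethyl member lies 1.7 kcal/mol below that of the dimethoxymethyl member. I commit to that figure and move to the transition states. I take the bonds one at a time. C10 is joined to C8, and the bond to ask about is C10-C9, then O2-C5. By bond order is meant the Wiberg bond order in the IAO basis, at B3LYP-D3(BJ)/def2-SVP. At the transition state of the dimethoxymethyl member, O2-C5 is less advanced than C10-C9. Now the trifluoromethyl member: C10-C9 is further along than O2-C5 at the transition state of the trifluoromethyl member. Side by side, the two members are about the same in the O2-C5 distance, the C10-C9 distance, the share of its change in bond order that O2-C5 has made and the share of its change in bond order that C10-C9 has made, all at the transition state. Along the path, the transition state is early in both members.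

Where does each step end? The reaction energy in electronic energy between the separate, relaxed molecules of the two sides at ωB97M-V/def2-TZVP//B3LYP-D3(BJ)/def2-SVP in the gas phase for the trifluoromethyl member, -55.1 kcal/mol, is higher than that for the dimethoxymethyl member, -57.5 kcal/mol. I close on the two barriers once more: the barrier in electronic energy above the separated molecules at B3LYP-D3(BJ)/def2-SVP in the gas phase for the dimethoxymethyl member, 17.9 kcal/mol, is higher than that for the trifluoromethyl member, 16.4 kcal/mol.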